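Question: the reactant `OC1COC1` has two rival channels in the calculation; which bonds change in each, what does each saddle point look like, and what barrier does each have?

Both channels share the reactant, a four-membered ring of three carbons and one oxygen with a hydroxyl group on the carbon opposite the ring oxygen. Both also involve a methylene carbon next to the ring oxygen, and both move hydrogen. The fork lies in which hydrogen is involved and in what becomes of the ring.

Channel 1 is written `C1O[CH2:8][CH:2]1[OH:7]>>C(O[CH3:8])[CH:2]=[O:7]`. The hydroxyl bond O7-H7 breaks, the ring bond C2-C8 breaks, and C8-H7 forms. In the drawn product O7-C2 rises to a double bond, and the ring is gone: the product `COCC=O` is an open chain with a methyl ether and an aldehyde group. The reacting atoms form a ring of four atoms at the transition state.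

Channel 2 is written `OC1C[O:1][CH2:3]1>>[H][H].O[C@H]1C[O+:1]=[C-:3]1`. Both hydrogens of one methylene carbon are given up: C3-H3a breaks, C3-H3b breaks, and H3a-H3b forms. The ring is kept, and the product side holds dihydrogen beside `O[C@@H]1[C-:3]=[O+:1]C1`, in which C3 carries a formal negative charge and O1 a formal positive one. C3, H3a and H3b form a ring of three atoms at the transition state, and the changing bond O1-C3 lies outside it.

How long are the changing bonds at each saddle point, how far has each come, and how high are the barriers?

For channel 1 the optimised saddle point shows 1.46 Å for C8-H7 and 1.34 Å for O7-H7 and 1.88 Å for C2-C8 at the transition state of channel 1. A word on the measure used for progress: the bond orders are of Wiberg's kind, in the IAO basis, at B3LYP-D3(BJ)/def2-SVP on the data set's geometries. On the two bonds to H7: O7-H7 has made 73% of its change in bond order at the transition state of channel 1, and C8-H7 has made 23% of its change in bond order. For the ring bond, C2-C8 has made 52% of its change in bond order. Set against the new bond to hydrogen, C2-C8 is further along than C8-H7 at the transition state of channel 1.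

For channel 2 the geometry has H3a-H3b measuring 0.93 Å at the transition state of channel 2. Are the two bonds from C3 to hydrogen equally stretched? In the calculation C3-H3a at the transition state of channel 2, 1.28 Å, is shorter than C3-H3b, 1.80 Å. In bond order, C3-H3a has made 43% of its change in bond order at the transition state of channel 2, C3-H3b has made 52% of its change in bond order, and H3a-H3b has made 40% of its change in bond order. On the position of the two saddle points: the transition state is central in both channels.

Now the energies, with their convention: barriers are counted from the reactant as the data set optimised it; unless something else is named they are given in electronic energy, in the gas phase, at ωB97X-D3/def2-TZVP. The energies at ωB97X-D3/def2-TZVP are those of the data set of Grambow, Pattanaik and Green; the set checked for each saddle point that the motion of the imaginary mode fits the bonds that change and reports no path followed down from any of them; bond orders, charges and any energy named at B3LYP-D3(BJ)/def2-SVP are ours, on the data set's geometries. Computed for the two product sides, the reaction energy in electronic energy at ωB97X-D3/def2-TZVP in the gas phase (between the two sides as the data set optimised them) on channel 1, -8.8 kcal/mol, is lower than that on channel 2, 77.4 kcal/mol. For the barriers, from channel 1 to channel 2 the barrier in electronic energy at ωB97X-D3/def2-TZVP in the gas phase (above the reactant as the data set optimised it) goes up by 9.9 kcal/mol, from 82.1 kcal/mol to 92.0 kcal/mol. No winner is named among these channels: the data set holds further channels from this reactant that are not told here.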